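The step `C/[N:4]=[N+:7](\C)[N-:5]C(=O)C(F)(F)F.CC(=O)O[CH:3]=[CH2:6]>>CC(=O)O[C@@H:3]1[N:4](C)[N:7](C)[N:5](C(=O)C(F)(F)F)[CH2:6]1` starts from an azimine with a methyl group on N4, a methyl group on N7 and a trifluoroacetyl group on N5, and from an alkene with an acetoxy group and one hydrogen on C3 and two hydrogens on C6. The step drawn here, read from left to right, is a 1,3-dipolar cycloaddition of an azimine to an alkene.

In the azimine the three nitrogens form an open chain that runs N4, N7, N5. N7 stands in the middle of this chain and bears the formal positive charge. N5, at one end, bears the formal negative charge, and N4, at the other end, is joined to N7 by a double bond. N5 is bonded directly to the carbonyl carbon of the trifluoroacetyl group, and the three fluorine atoms stand on the carbon next to that carbonyl carbon. The alkene is an acetate ester: in its C3-C6 double bond, C3 is bound to the ester oxygen and C6 is a methylene end. The drawn labels pair the ends of the two molecules: N4, the end with the methyl group, meets C3, and N5, the end with the acyl group, meets C6. Two bonds form, N4-C3 and N5-C6. In the same step N4-N7 drops to a single bond, and C3-C6 drops to a single bond. The formal charges on N7 and N5 are gone in the drawn product. New in it is a five-membered ring of C3, N4, N7, N5 and C6, and C3 is now a stereocentre that bears the acetoxy group, one hydrogen, N4 and C6.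

Barriers from the separated molecules, in electronic energy, in the gas phase, on geometries optimised at B3LYP-D3(BJ)/def2-SVP. The path computed for this step runs through the endo saddle point. From B3LYP/def2-SVP to B3LYP-D3(BJ)/def2-SVP this step's barrier goes from 16.5 kcal/mol to 6.1 kcal/mol: by -10.4 kcal/mol. Over 162 steps of the class, computed alike, that change has a median of -10.3 kcal/mol; its middle eight tenths run from -11.6 kcal/mol to -8.5 kcal/mol: this step lies inside that span. For a next step of this class computed alike: add the class's median to the barrier at B3LYP/def2-SVP and allow for 1.8 kcal/mol: in eight of ten or more of these steps the sum lay that near the barrier at B3LYP-D3(BJ)/def2-SVP. On this step itself 16.5 kcal/mol with the median added gives 6.2 kcal/mol, 0.1 kcal/mol from the 6.1 kcal/mol at B3LYP-D3(BJ)/def2-SVP: within that allowance; with nothing added the two barriers lie 10.4 kcal/mol apart; this step is one of the 162 steps counted. B3LYP-D3(BJ)/def2-SVP puts this step's barrier too low: on the same geometries ωB97M-V/def2-TZVP gives 17.1 kcal/mol.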